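The bonds to be made and those that change their order are read off the labelled atoms of `O=c1o[cH:5][cH:1][cH:4][cH:6]1.N#Cc1ccc([CH:3]=[CH2:2])cc1>>N#Cc1ccc([C@@H:3]2[C@@H:5]3OC(=O)[C@@H:6]([CH:4]=[CH:1]3)[CH2:2]2)cc1`. The step drawn here, read from left to right, is a Diels-Alder reaction of a 2-pyrone with an alkene. The pyrone `O=c1o[cH:5][cH:1][cH:4][cH:6]1` is a ring of five carbons and one oxygen. Its ring oxygen and carbonyl carbon form a cyclic ester group; the oxygen is attached to C5 and the carbonyl carbon to C6. The remaining ring atoms make up the chain C5, C1, C4, C6, drawn with double bonds at C1-C5 and C6-C4 and a single bond at C4-C1. Each of these four carbons bears one hydrogen, so C1 and C4 carry no substituent. In the alkene `N#Cc1ccc([CH:3]=[CH2:2])cc1`, C2 is a methylene end, while C3 bears one hydrogen and the benzene ring, which has the cyano group para to the vinyl group. Two bonds form, C6-C2 and C5-C3. The methylene end thus joins the ring carbon attached to the carbonyl carbon, and the aryl-bearing carbon joins the ring carbon attached to oxygen. C1-C5, C6-C4 and C2-C3 each drop to a single bond, and C4-C1 rises to a double bond. No bond breaks. The product `N#Cc1ccc([C@H:3]2[CH2:2][C@@H:6]3[CH:4]=[CH:1][C@H:5]2OC3=O)cc1` contains a new ring of six carbons, with C4-C1 as its one double bond. C5 and C6 are now bridgeheads, linked by three two-atom bridges: C1 and C4, C3 and C2, and the ester oxygen and carbonyl carbon. C3 bears the aryl group and C2 is a methylene group. Both barriers are electronic energies in the gas phase, counted from the separated molecules, on geometries from B3LYP-D3(BJ)/def2-SVP. From B3LYP-D3(BJ)/def2-SVP to B3LYP-D3(BJ)/def2-TZVP this step's barrier goes from 14.8 kcal/mol to 18.9 kcal/mol: by +4.1 kcal/mol. Eight of ten of the 36 steps of its class computed alike show a move between +3.5 kcal/mol and +6.1 kcal/mol, with a median of +4.8 kcal/mol: this step lies inside that span. What to allow for on a next step of this class computed alike: 1.3 kcal/mol around the barrier at B3LYP-D3(BJ)/def2-SVP with the class's median added, as in eight of ten or more of these steps. This step's own sum, 19.6 kcal/mol, misses its barrier at B3LYP-D3(BJ)/def2-TZVP by 0.7 kcal/mol: within the allowance; with nothing added the two barriers lie 4.1 kcal/mol apart; this step is itself among the 36 steps counted.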